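`C[C:11](/[CH:8]=[CH:9]\[CH:6]=[C:4](\Cl)[CH:2]=[CH2:10])=[CH2:3]`

Notes to self on one saddle point and the several numbers quoted as its barrier. The chain carries a methyl group on C11, right next to the methylene end C3, and a chlorine on C4, with C2 between it and the other methylene end C10. C2, C6, C8 and C9 each carry one hydrogen.

The step as drawn: `C[C:11](/[CH:8]=[CH:9]\[CH:6]=[C:4](\Cl)[CH:2]=[CH2:10])=[CH2:3]>>C/[C:11]1=[CH:8]/[CH:9]=[CH:6]\[C:4](Cl)=[CH:2]/[CH2:10][CH2:3]1`. C10-C3 forms, so the two ends of the chain join. C2-C4, C6-C9 and C8-C11 each rise to a double bond, and C10-C2, C4-C6, C9-C8 and C11-C3 each drop to a single bond. The product is an eight-membered ring that carries the methyl group and the chlorine.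

The step drawn here, read from left to right, is an 8 pi electrocyclic ring closure of an octatetraene. The barrier is counted from the lowest conformer of the tetraene; the reactant end of the computed path is a coiled form of the chain that lies above that conformer, so a height counted from that end is smaller and is not the barrier of the reaction.

How high is the climb to the saddle point? How does the number move from one kind of energy to the next? What does the other starting point give? And where does the step end?

One convention for what comes: unless something else is named, an energy here is an electronic energy at ωB97M-V/def2-TZVP on geometries from B3LYP-D3(BJ)/def2-SVP in the gas phase and a barrier is counted from the reactant at its lowest located minimum. In the calculation, the step has a 14.7 kcal/mol barrier at ωB97M-V/def2-TZVP//B3LYP-D3(BJ)/def2-SVP in the gas phase, in electronic energy, above the reactant at its lowest located minimum.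

Zero-point energy comes next, and with it the step has a 14.5 kcal/mol barrier at ωB97M-V/def2-TZVP//B3LYP-D3(BJ)/def2-SVP in the gas phase, in electronic energy with zero-point energy, above the reactant at its lowest located minimum. As a shift, going from electronic energy to electronic energy with zero-point energy at B3LYP-D3(BJ)/def2-SVP in the gas phase moves the barrier, counted from the reactant at its lowest located minimum, by 0.2 kcal/mol: the two values count as about the same.

Enthalpy is the next kind, and the step has a 13.9 kcal/mol barrier at ωB97M-V/def2-TZVP//B3LYP-D3(BJ)/def2-SVP in the gas phase, in enthalpy, above the reactant at its lowest located minimum. Going from electronic energy to enthalpy at B3LYP-D3(BJ)/def2-SVP in the gas phase moves the barrier, counted from the reactant at its lowest located minimum, by 0.8 kcal/mol: the two values count as about the same.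

Then free energy: the computed step has a 15.9 kcal/mol barrier at ωB97M-V/def2-TZVP//B3LYP-D3(BJ)/def2-SVP in the gas phase, in free energy (harmonic, 1 atm), above the reactant at its lowest located minimum. Going from electronic energy to free energy (harmonic, 1 atm) at B3LYP-D3(BJ)/def2-SVP in the gas phase raises the barrier, counted from the reactant at its lowest located minimum, by 1.2 kcal/mol.

With the low modes treated after Grimme, the step has a 15.4 kcal/mol barrier at ωB97M-V/def2-TZVP//B3LYP-D3(BJ)/def2-SVP in the gas phase, in free energy (low modes after Grimme, 1 atm), above the reactant at its lowest located minimum. Going from electronic energy to free energy (low modes after Grimme, 1 atm) at B3LYP-D3(BJ)/def2-SVP in the gas phase moves the barrier, counted from the reactant at its lowest located minimum, by 0.7 kcal/mol: the two values count as about the same.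

The standard state of a free energy for dissolved species is the fixed reference concentration at which each species is counted. On that footing the harmonic treatment gives a 15.9 kcal/mol barrier at ωB97M-V/def2-TZVP//B3LYP-D3(BJ)/def2-SVP in the gas phase, in free energy (harmonic, 1 M), above the reactant at its lowest located minimum. The treatment after Grimme gives a 15.4 kcal/mol barrier at ωB97M-V/def2-TZVP//B3LYP-D3(BJ)/def2-SVP in the gas phase, in free energy (low modes after Grimme, 1 M), above the reactant at its lowest located minimum.

From where is the count made? The values so far start from the lowest conformer of the tetraene. The coiled form is a starting point of its own, and from it the step has a 5.7 kcal/mol barrier at ωB97M-V/def2-TZVP//B3LYP-D3(BJ)/def2-SVP in the gas phase, in electronic energy, above the minimum at the reactant end of the path.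

Now where the step leads. The step has a reaction energy of -27.1 kcal/mol at ωB97M-V/def2-TZVP//B3LYP-D3(BJ)/def2-SVP in the gas phase, in electronic energy, between the minima at the two ends of the path. The step has a reaction energy of -24.2 kcal/mol at B3LYP-D3(BJ)/def2-SVP in the gas phase, in electronic energy, between the minima at the two ends of the path.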